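The structures as drawn, `C[C:4](=[CH2:1])[CH-:7][N+:2](c1ccc([N+](=O)[O-])cc1)=[CH2:3]>>C[C:4]1=[CH:7][N:2](c2ccc([N+](=O)[O-])cc2)[CH2:3][CH2:1]1`, place a para-nitrophenyl group on N2 and a methyl group on C4. As drawn, from left to right, this step is a 1,5-electrocyclisation of a C-vinyl azomethine ylide. N2 carries the formal positive charge and stands between C3, a methylene end, and C7, the carbon with the formal negative charge. C7 is joined to C4, and C4 carries C1, the other methylene end. The product as drawn has a five-membered ring, with the nitrophenyl group on its nitrogen and the methyl group on one of its carbons. N2 is bonded to the same three atoms on both sides. One bond forms, C3-C1. N2-C3 drops to a single bond, C4-C1 drops to a single bond, and C7-C4 rises to a double bond, and neither formal charge remains in the product.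

What the drawing leaves open can be put as questions. How far has the new bond come at the transition state? Do the changes in N2-C3, C4-C1 and C7-C4 keep pace with it? Does the charge on the two methylene carbons shift on the way there? How high is the barrier, and where does the step end?

The calculation locates a saddle point with a single imaginary frequency of 349i cm-1, and the path has a single stage. The optimised structure has a C3-C1 distance of 2.55 Å at the transition state, set against a C3-C1 distance of 1.55 Å at the product end of the path. For the bonds and atoms that come next, by bond order is meant the Wiberg bond order in the IAO basis, by charge the IAO charge, at B3LYP-D3(BJ)/def2-SVP. The new bond stands at a C3-C1 bond order of 0.41 at the transition state, and C3-C1 has covered 29% of the way to its product bond order. The same saddle point shows a C7-C4 bond order of 1.45, a C4-C1 bond order of 1.45 and an N2-C3 bond order of 1.27. The transition state is early. On the methylene carbons, the calculation has C3 with a charge of -0.34 e at the reactant end of the path and C3 with a charge of -0.28 e at the transition state. The other end of the new bond shows C1 with a charge of -0.36 e at the reactant end of the path and C1 with a charge of -0.34 e at the transition state.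

How high, then, is the climb to this point? In the discussion of energies, what follows is free energy (harmonic, 1 M) at ωB97M-V/def2-TZVP on geometries from B3LYP-D3(BJ)/def2-SVP in the gas phase wherever nothing else is named, with each barrier counted from the reactant at its lowest located minimum. On the geometries optimised at B3LYP-D3(BJ)/def2-SVP, the saddle point's and those of the minima on both sides, the barrier in free energy (harmonic, 1 M) above the reactant at its lowest located minimum in the gas phase comes to 8.0 kcal/mol at B3LYP-D3(BJ)/def2-SVP, 9.4 kcal/mol at M06-2X/def2-TZVP, 7.2 kcal/mol at PBE0-D3(BJ)/def2-SVP, 8.4 kcal/mol at ωB97X-D/def2-SVP and 8.6 kcal/mol at ωB97M-V/def2-TZVP. Does a surrounding medium move this barrier? Going from the gas phase to the SMD (solvation model based on density) continuum model of acetonitrile at B3LYP-D3(BJ)/def2-SVP, in electronic energy, moves the barrier, counted from the reactant at its lowest located minimum, by 0.5 kcal/mol, which counts as about the same. Where does the step end? The calculation closes it with a reaction energy in free energy (harmonic, 1 M) between the separate, relaxed molecules of the two sides at ωB97M-V/def2-TZVP//B3LYP-D3(BJ)/def2-SVP in the gas phase that comes to -51.1 kcal/mol.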